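In `C[Si](C)(C)O/[CH:4]=[CH:5]/[CH2:3][N:2]=[N+:7]=[N-:1]>>C[Si](C)(C)O[C@@H:4]([CH:5]=[CH2:3])[N:1]=[N+:7]=[N-:2]`, the left-hand molecule carries a trimethylsilyloxy group on C4 and an azide on C3, with C5 between them. As drawn, from left to right, this step is a [3,3]-sigmatropic shift of an allylic azide (Winstein rearrangement). C4 and C5 are the two carbons of the drawn double bond, and each bears one hydrogen. The oxygen on C4 is bonded to a silicon with three methyl groups, and the whole trimethylsilyloxy group remains on C4 from left to right. The double bond is drawn trans: the oxygen on C4 and C3 on C5 stand on opposite sides. C3 is a methylene carbon, joined to C5 and to N2. The azide is a chain of three nitrogens, N2, N7 and N1: N2 is bonded to C3, N7 in the middle bears the formal plus charge, and N1 at the free end bears the formal minus charge. The reacting atoms are these three nitrogens and the three carbons C4, C5 and C3. N1-C4 forms, and N2-C3 breaks. C3-C5 rises to a double bond, and C5-C4 drops to a single bond. N2-N7 and N7-N1 are drawn as double bonds on both sides of the arrow, and the formal minus charge now stands on N2, the new free end of the chain. The product carries a vinyl group on C4, with C3 as its methylene end. C4 now bears hydrogen, the trimethylsilyloxy oxygen, N1 and C5, four different groups, and it is drawn as a stereocentre. Counted from the reactant at its lowest located minimum: electronic energies, gas phase, geometries from B3LYP-D3(BJ)/def2-SVP throughout. Between B3LYP-D3(BJ)/def2-SVP and ωB97M-V/def2-TZVP this step's barrier moves by +3.8 kcal/mol: from 21.0 kcal/mol to 24.8 kcal/mol. For that change the class's median is +2.6 kcal/mol over 46 steps computed alike; eight of ten lie between +2.3 kcal/mol and +3.3 kcal/mol; this step lies over the upper end of that span. Add the class's median to a barrier at B3LYP-D3(BJ)/def2-SVP: in eight of ten or more of these steps the sum lay within 0.7 kcal/mol of the barrier at ωB97M-V/def2-TZVP; on a next step of the class allow for as much. For this step the sum did not come within the allowance: 23.6 kcal/mol, 1.2 kcal/mol from its barrier at ωB97M-V/def2-TZVP; taken as it is, the barrier at B3LYP-D3(BJ)/def2-SVP misses that at ωB97M-V/def2-TZVP by 3.8 kcal/mol; this step is one of the 46 steps counted.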